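What happens to the atoms in `COC(=O)C[C:3]#[C:6][CH2:7][O:2][CH:9]=[CH2:4]>>COC(=O)C[C:3]([CH2:4][CH:9]=[O:2])=[C:6]=[CH2:7]`, and how high is its barrier?

One bond has to be made, C4-C3, and one has to be broken, O2-C7. The step drawn here, read from left to right, is a propargyl Claisen-type [3,3]-sigmatropic rearrangement to an allene.

Let us read the reactant along its chain, from the ester end. It is a vinyl propargyl ether that also carries a methyl ester. The carbonyl carbon of the ester is joined to a methylene group, and that methylene is joined to C3. C3 is one end of the alkyne, triple-bonded to C6. C6 bears no hydrogen and is joined to C7, a methylene carbon. C7 is bonded to O2, the ether oxygen. On the other side of O2 stands C9, which bears one hydrogen and is double-bonded to C4, a terminal methylene carbon with two hydrogens.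

The two carbons that have to meet are C3 and C4, linked in the reactant through C6, C7, O2 and C9. At the saddle point the reacting atoms C3, C6, C7, O2, C9 and C4 form a ring of six atoms.

Four further bonds change their order. C9-O2 rises to a double bond. C4-C9 drops to a single bond. C7-C6 rises to a double bond, and C6-C3 drops to a double bond. No hydrogen changes its atom, and the ester group stays as drawn, with its methylene still on C3.

What is new in the product is an aldehyde and an allene. C9, with its one hydrogen, is now the aldehyde carbon and O2 its carbonyl oxygen, and C4, now a methylene, links C9 to C3. C3 is the substituted end of the allene, C6 its middle carbon, and C7 its terminal methylene.

In this class one molecule passes through the saddle point; level, geometries and harmonic frequencies: B3LYP-D3(BJ)/def2-SVP; an ideal gas, 298.15 K, 1 atm; barriers count from the reactant at its lowest located minimum. A Gibbs free energy of activation adds to the electronic barrier the changes in zero-point energy, thermal enthalpy and, times minus the temperature, entropy. This reaction's barrier: 27.2 kcal/mol in electronic energy, 28.0 kcal/mol in free energy; the correction is +0.8 kcal/mol. The entropy term alone comes to +2.6 kcal/mol: a single molecule keeps its translation and nearly all its rotation on the way to the saddle point. 177 reactions of the class are counted: their median correction is -0.6 kcal/mol, and four of five run from -1.4 kcal/mol to +0.5 kcal/mol; here it lies over that range. What to try on a further reaction of the class: take off 0.6 kcal/mol, allow a margin of 1.1 kcal/mol; at least four cases in five stayed inside that. What the median correction gives here, 26.6 kcal/mol, misses the computed 28.0 kcal/mol by 1.4 kcal/mol: outside the margin.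

How often such an estimate holds was counted on some computed cases of the class; for further cases it may hold less often.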